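Begin with the ring of five reacting atoms at the saddle point, and take those atoms from the drawing: `CC/[CH:3]=[N+:5](/C)[O-:2].CCC[CH:8]=[CH2:1]>>CCC[C@@H:8]1[O:2][N:5](C)[C@H:3](CC)[CH2:1]1`. Walk round that ring with me: C3, N5, O2, C8, C1, and back to C3. As drawn, from left to right, this step is a 1,3-dipolar cycloaddition of a nitrone to an alkene. What has to change in this ring? Two bonds form, C3-C1 and O2-C8. C3-N5 drops to a single bond, and C1-C8 drops to a single bond as well. You can also read off the groups: C3 carries the ethyl group, N5 the methyl group and C8 the propyl group, and C1 is the methylene end of the alkene. Which saddle point is this? It is the exo one, with propyl as the reference group.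

Where do the structures come from? The saddle point and the minima on both sides were optimised at B3LYP-D3(BJ)/def2-SVP in gas phase, and every other level you meet here is a single point on those structures. That leaves two open questions for you. How high is the barrier, and how much energy does the step release? And how far do those numbers differ from level to level?

A convention comes ahead of any number: unless something else is named, an energy here is an electronic energy at B3LYP-D3(BJ)/def2-SVP in the gas phase and a barrier is counted from the separated molecules. So how high is it? The calculation finds a barrier of 8.2 kcal/mol in electronic energy above the separated molecules at B3LYP-D3(BJ)/def2-SVP in the gas phase. And the whole step? Here you have a reaction energy of -30.7 kcal/mol in electronic energy between the separate, relaxed molecules of the two sides at B3LYP-D3(BJ)/def2-SVP in the gas phase.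

Now keep the structures and change the level. Take M06-2X/def2-TZVP to start with. What does it say of the saddle point? It comes out with a barrier of 14.3 kcal/mol in electronic energy above the separated molecules at M06-2X/def2-TZVP//B3LYP-D3(BJ)/def2-SVP in the gas phase. For the whole step you now read a reaction energy of -31.8 kcal/mol in electronic energy between the separate, relaxed molecules of the two sides at M06-2X/def2-TZVP//B3LYP-D3(BJ)/def2-SVP in the gas phase. How large is the shift against the geometry's own level? In electronic energy in the gas phase, the change from B3LYP-D3(BJ)/def2-SVP to M06-2X/def2-TZVP//B3LYP-D3(BJ)/def2-SVP raises the barrier, counted from the separated molecules, by 6.1 kcal/mol.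

Then take ωB97X-D/6-311+G(d,p). The saddle point now carries a barrier of 13.2 kcal/mol in electronic energy above the separated molecules at ωB97X-D/6-311+G(d,p)//B3LYP-D3(BJ)/def2-SVP in the gas phase. The whole step comes to a reaction energy of -31.8 kcal/mol in electronic energy between the separate, relaxed molecules of the two sides at ωB97X-D/6-311+G(d,p)//B3LYP-D3(BJ)/def2-SVP in the gas phase. And the shift here? In electronic energy in the gas phase, the change from B3LYP-D3(BJ)/def2-SVP to ωB97X-D/6-311+G(d,p)//B3LYP-D3(BJ)/def2-SVP raises the barrier, counted from the separated molecules, by 5.0 kcal/mol.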